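`C=[CH:1]C.[H]/N=[CH:4]/[NH2:3]`

Which bonds have to be made and broken among C1, C4, H1 and N3 in `C=[CH:1]C.[H]/N=[CH:4]/[NH2:3]>>[H]/N=[CH:4]/[C:1](=C)C.[NH3:3]`? What changes in this step is this: a carbon-carbon bond forms, a hydrogen-nitrogen bond forms, a carbon-hydrogen bond breaks and a carbon-nitrogen bond breaks; the class of this step holds steps that start from two molecules, taken from a public data set and computed anew, that share one pattern of such changes with it. Membership goes by the changing bonds and by which of them share an atom, not by what else the molecules bear; the largest member has 10 non-hydrogen atoms.

What are the two molecules? One is propene, a three-carbon alkene. Its labelled atom C1 is the inner carbon of the double bond, and it bears the methyl group, the methylene end and the hydrogen H1. The other is formamidine, a single carbon carrying two nitrogens. That carbon, C4, bears one hydrogen, a double bond to an imine nitrogen with a hydrogen of its own, and a single bond to the amino nitrogen N3.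

Where do the atoms go? H1 travels from carbon to nitrogen: C1-H1 breaks and H1-N3 forms. The amino nitrogen parts from its carbon: N3-C4 breaks, and C1-C4 forms between the two carbons. At the saddle point C1, H1, N3 and C4 stand in a ring of four atoms.

What is new in the products? The new C1-C4 bond joins the two carbon skeletons into one molecule, with a double bond on either side of it. C1 bears C4 where H1 stood, and C4 bears C1 where N3 stood. N3 comes away as ammonia, with H1 as its third hydrogen.

On geometries from B3LYP-D3(BJ)/def2-SVP throughout: electronic energies in the gas phase, with barriers from the separated molecules. +5.3 kcal/mol: by so much this step's barrier moves from B3LYP-D3(BJ)/def2-SVP, 73.6 kcal/mol, to ωB97M-V/def2-TZVP, 78.9 kcal/mol. The class's own record, 130 steps computed alike: a median move of +4.6 kcal/mol, eight of ten from +3.1 kcal/mol to +6.4 kcal/mol: this step lies inside that span. The barrier at ωB97M-V/def2-TZVP of a next step computed alike is estimated by its barrier at B3LYP-D3(BJ)/def2-SVP with the class's median added, give or take 1.8 kcal/mol: eight of ten or more of the counted steps lay inside. With nothing added this step's barriers at B3LYP-D3(BJ)/def2-SVP and at ωB97M-V/def2-TZVP lie 5.3 kcal/mol apart; adding the median gives 78.2 kcal/mol and leaves 0.7 kcal/mol: within the allowance. The 130 steps counted include this step.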